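Read the reactant `N[C:4](=O)[NH:6][C:1](O)=[CH2:5]` as drawn. N6 is the central nitrogen: on one side it is bonded to C4, a carbonyl carbon that also bears an amino group, and on the other side to C1. C1 carries a hydroxyl group and is double-bonded to the terminal methylene carbon C5. In the product `[H]/[N:6]=[C:1](\O)[CH2:5][C:4](N)=O` the carbamoyl group sits on carbon, and N6 keeps its hydrogen. Setting the two drawings side by side, four bonds differ. C4-C5 forms. N6-C4 breaks. N6-C1 rises to a double bond. C1-C5 drops to a single bond. The four atoms N6, C1, C5 and C4 make up a ring of four atoms at the transition state.

What would one expect from the structures alone? The forecaster pictured the step as an attack of C5 on the carbonyl carbon C4. It reasoned that the amino group on C4 would make that carbonyl a sluggish partner. The forecaster thought that a ring of four would give poor overlap, so it expected a costly step. It reasoned that some ionic character at the transition state should bring the cost below that of a pure four-centre swap. The forecaster argued that the event should look like addition to a carbonyl with the nitrogen departing afterwards, so it expected C4-C5 to be further along than N6-C4. The new bond was expected to be fairly short, and the bond to nitrogen was expected to be stretched only somewhat beyond its amide value.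

Now the saddle point itself. The calculation gives lengths of 1.98 Å for C4-C5 and 1.65 Å for N6-C4 at the transition state. On the forming bond: the forecast of 2.05 Å for C4-C5 was 0.07 Å too long, which counts as a hit. On the breaking bond: the forecast of 1.65 Å for N6-C4 was exactly right, which counts as a hit.

Lengths alone do not say how far a bond has changed, and for that the bond orders are needed: charges are IAO charges and bond orders are Wiberg bond orders in the IAO basis, at B3LYP-D3(BJ)/def2-SVP on the data set's geometries. The calculation gives C4-C5 with a bond order of 0.50 at the transition state and N6-C4 with a bond order of 0.64. On how far each has come: C4-C5 has made 52% of its change in bond order, and N6-C4 has made 41% of its change in bond order. On the comparison of the two: the blind forecast that C4-C5 would be further along than N6-C4 at the transition state has the numbers leaning in its favour: they put C4-C5 ahead, though not by enough on every measure for a firm call. The two bonds of the three-atom unit have changed as well, and the calculation gives N6-C1 with a bond order of 1.52 at the transition state and C1-C5 with a bond order of 1.15. How is the charge spread over the migrating carbon and the two atoms beside it? The calculation gives 0.49 e on C4, -0.34 e on N6 and -0.49 e on C5. On where the saddle point stands between the two sides: on average the two forming and breaking bonds stand at 47% of their change in bond order, and the saddle point is central.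

That leaves the question of how high the barrier is. A word on conventions: barriers are counted from the reactant as the data set optimised it on its own; unless something else is named they are given in electronic energy, in the gas phase, at B3LYP-D3/TZVP. Bond orders and charges are ours, at B3LYP-D3(BJ)/def2-SVP on the geometries of the RGD1 data set; the energies are that set's own, at B3LYP-D3/TZVP; the set assigned the saddle point to this reaction with a trained classifier, and it reports no path followed from it at a DFT level. The calculation gives a 60.2 kcal/mol barrier in electronic energy at B3LYP-D3/TZVP in the gas phase (above the reactant as the data set optimised it on its own). On the barrier: the blind forecast of 39.0 kcal/mol for the barrier in electronic energy at B3LYP-D3/TZVP in the gas phase (above the reactant as the data set optimised it on its own) was 21.2 kcal/mol too low. How do the two sides compare? The calculation gives a -3.5 kcal/mol reaction energy in electronic energy at B3LYP-D3/TZVP in the gas phase (between the molecules of the two sides, each as the data set optimised it on its own). For the way back the calculation gives a reverse barrier of 63.7 kcal/mol in electronic energy at B3LYP-D3/TZVP in the gas phase (above the product as the data set optimised it on its own).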